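Let us stand at the board and read what is drawn. On the left we write `[O-:8][N+:9]#[C:5]Cl`. Its carbon, C5, carries one chlorine atom and is joined by a triple bond to N9; N9 bears the formal positive charge, and O8 on N9 bears the formal negative charge. Beside it we write `[O:4]=[C:1](C(F)F)C(F)(F)F`. Its carbonyl carbon, C1, carries a trifluoromethyl group and a difluoromethyl group, and its double bond runs to O4. All five fluorine atoms sit on the two carbons next to C1. With labels on the atoms that react, we draw the whole step as `Cl[C:5]#[N+:9][O-:8].FC(F)[C:1](C(F)(F)F)=[O:4]>>FC(F)[C@:1]1(C(F)(F)F)[O:8][N:9]=[C:5](Cl)[O:4]1`.

The step drawn here, read from left to right, is a 1,3-dipolar cycloaddition of a nitrile oxide to a carbonyl group.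

Now we go through the drawing from left to right. Two bonds form, C5-O4 and O8-C1, and C1, O4, C5, N9 and O8 make up a five-membered ring in the product as drawn. C5 keeps its chlorine atom, C1 keeps both its fluorinated groups, and C1 is now a ring carbon with four single bonds. O4-C1 drops to a single bond. C5-N9, drawn triple on the left, is a double bond on the right. The two formal charges of the left-hand structure are gone on the right. The drawing leaves open where on the path the saddle point stands and how high it lies.

We fix two conventions at this point. Barriers are counted from the complex of the two partners; unless something else is named they are given in electronic energy, in the gas phase, at B3LYP-D3(BJ)/def2-SVP. For the bonds, by bond order is meant the Wiberg bond order in the IAO basis.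

We follow the path from the reactant end, with our eyes on the pairs that have to join, C5 with O4 and O8 with C1. 2% into the stretch of the path in which the bonds change, the electronic energy at B3LYP-D3(BJ)/def2-SVP in the gas phase stands at 4.7 kcal/mol above the complex of the two partners; C5-O4 is 2.45 Å long (bond order 0.04), O8-C1 is 2.36 Å long (0.10).

Where does the transition state lie? The transition state lies at 39% of the stretch of the path in which the bonds change. How high does it stand? The climb comes out as a 9.7 kcal/mol barrier in electronic energy above the complex of the two partners at B3LYP-D3(BJ)/def2-SVP in the gas phase. Beside it stands a 10.1 kcal/mol barrier in electronic energy above the complex of the two partners at ωB97M-V/def2-TZVP//B3LYP-D3(BJ)/def2-SVP in the gas phase. And how far have the two forming bonds come there, by bond order? The two forming bonds have made 27% of their change in bond order at the transition state, on average: by that measure (under 40% early, over 60% late) it is early; where it lies on the way, in per cent of the stretch, is another measure. The path has a single stage.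

Now we look at C5-O4 and O8-C1 again. 74% into the stretch of the path in which the bonds change, the electronic energy at B3LYP-D3(BJ)/def2-SVP in the gas phase stands at 5.2 kcal/mol below the complex of the two partners; C5-O4 is 1.65 Å long (bond order 0.73), O8-C1 is 1.76 Å long (0.67). The point at 74% of that stretch is not the path's end: its energy stands 29.6 kcal/mol above the minimum at the product end of the path. The calculation gives a reaction energy of -34.8 kcal/mol in electronic energy between the minima at the two ends of the path at B3LYP-D3(BJ)/def2-SVP in the gas phase. With the geometries unchanged, a better level, ωB97M-V/def2-TZVP, gives this step a reaction energy of -44.0 kcal/mol.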